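Start with what you can read off the drawing. In the triazine `CN(C)[c:7]1nc[cH:9][n:1][n:3]1`, the dimethylamino group sits on C7, and C9 carries a hydrogen. C7 is bonded to N3, C9 is bonded to N1, and N1 and N3 are bonded to each other. Now take the alkyne, `COC(=O)C[C:2]#[CH:4]`. Its terminal carbon C4 carries a hydrogen, while C2 carries a methylene group, and that methylene is joined to the methyl ester group.

Here is the whole step as drawn: `CN(C)[c:7]1nc[cH:9][n:1][n:3]1.COC(=O)C[C:2]#[CH:4]>>COC(=O)C[c:2]1[c:7](N(C)C)nc[cH:9][cH:4]1.[N:1]#[N:3]`. Compare the two sides and you can name the changes. C7-C2 forms and C9-C4 forms, a new bond at each end of the alkyne. C7-N3 breaks and N1-C9 breaks, and N1 and N3 leave as dinitrogen, `N#N`. In `COC(=O)C[c:2]1[cH:4][cH:9]cn[c:7]1N(C)C` the ring holds C9, C4, C2 and C7 in a row, so the dimethylamino group and the methylene group stand on neighbouring carbons. The third ring nitrogen, bonded to C7, stays in the ring.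

The step drawn here, read from left to right, is a Diels-Alder reaction of a triazine or pyridazine with an alkyne in which dinitrogen leaves in the same kinetic step. From the saddle point the path followed at this level leads down to the aromatic ring and dinitrogen and passes the bicyclic adduct's geometry without stopping at a minimum.

You need two conventions now. What follows is electronic energy at B3LYP-D3(BJ)/def2-SVP in the gas phase, with each barrier counted from the complex of the two partners, wherever nothing else is named. Also, bond orders are Wiberg bond orders in the IAO basis and charges are IAO charges.

Put your finger on C7 and C9, then read the four bonds around them. In the calculation, the point at 1% of the stretch of the path in which the bonds change has an electronic energy at B3LYP-D3(BJ)/def2-SVP in the gas phase of 21.3 kcal/mol above the complex of the two partners, with 2.63 Å for C7-C2 (bond order 0.07), 2.29 Å for C9-C4 (0.13), 1.37 Å for C7-N3 (1.27), 1.34 Å for N1-C9 (1.40).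

Where does the transition state lie? The transition state lies at 17% of the stretch of the path in which the bonds change. How high is that saddle point? Crossing it costs a 31.0 kcal/mol barrier at B3LYP-D3(BJ)/def2-SVP in the gas phase, in electronic energy, above the complex of the two partners. Beside it stands a 32.7 kcal/mol barrier at ωB97M-V/def2-TZVP//B3LYP-D3(BJ)/def2-SVP in the gas phase, in electronic energy, above the complex of the two partners.

How far have the four bonds moved by then? At the transition state the four forming and breaking bonds stand, on average, at 20% of their change in bond order; under 40% counts as early and over 60% as late, so it is early; the per cent of the stretch measures something else, the place on the way. Which of the two new bonds has come further there? At the transition state, C9-C4 is further along than C7-C2.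

Do the bonds change together or one after the other? Along the path C9-C4 changes before C7-N3, and along the path C9-C4 changes before N1-C9. Now take C7-C2: along the path C7-N3 lags behind C7-C2, and along the path N1-C9 lags behind C7-C2. For the pair that breaks, along the path N1-C9 and C7-N3 change together. At C7, C7-C2 is half changed at 38% of the stretch of the path in which the bonds change, and C7-N3 is half changed at 66% of that stretch. At C9, C9-C4 is half changed at 24% of that stretch, and N1-C9 is half changed at 64% of that stretch. The path runs in two stages through a single transition state, with no minimum between them.

Return to C7 and C9 and read the same four bonds again. On the computed path, the point at 51% of the stretch of the path in which the bonds change has an electronic energy at B3LYP-D3(BJ)/def2-SVP in the gas phase of 2.2 kcal/mol below the complex of the two partners, with 1.64 Å for C7-C2 (bond order 0.88), 1.52 Å for C9-C4 (0.99), 1.54 Å for C7-N3 (0.86), 1.54 Å for N1-C9 (0.89).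

From the point at 51% of that stretch the energy has 81.1 kcal/mol yet to fall to the minimum at the product end of the path. For the whole step, the calculation gives a reaction energy of -83.3 kcal/mol at B3LYP-D3(BJ)/def2-SVP in the gas phase, in electronic energy, between the minima at the two ends of the path.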